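The bonds to be made and broken in the reaction `CC[C:2](=[O:7])/[C:8](F)=[C:1](/C)[O:6][Si:5](C)(C)C>>CC/[C:2]([O:7][Si:5](C)(C)C)=[C:8](\F)[C:1](C)=[O:6]` are these: O7-Si5 forms, and O6-Si5 breaks in the same step. The step drawn here, read from left to right, is a 1,5-shift of a silyl group between the two oxygens of a silyl enol ether of a 1,3-dicarbonyl compound. In the reactant, the carbon frame that links the two oxygens runs through C1, C8 and C2. C1 carries a methyl group and O6, and it is joined to C8 by a double bond. O6 is bonded to C1 and to Si5, and Si5 bears three methyl groups, which makes up the trimethylsilyl group. C8, the middle carbon of the frame, bears a fluorine atom and no hydrogen. C2 is the carbonyl carbon of a ketone: it bears an ethyl group, holds O7 by a double bond and is joined to C8 by a single bond. O7 has no other partner.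

Around the frame, four bonds change their order. O7-C2 drops to a single bond, C2-C8 rises to a double bond, C8-C1 drops to a single bond, and C1-O6 rises to a double bond. New in the product are the silyl ether link at O7, the double bond between C2 and C8, and the ketone at C1, with O6 as its carbonyl oxygen. C2 still bears its ethyl group, C1 its methyl group and C8 its fluorine atom. Si5 has four bonds on either side of the arrow: three to methyl carbons and one to oxygen. Both structures are neutral. Electronic energies in the gas phase, barriers from the reactant at its lowest located minimum; both levels on geometries from B3LYP-D3(BJ)/def2-SVP. This step's barrier is 12.5 kcal/mol at B3LYP-D3(BJ)/def2-SVP and 13.9 kcal/mol at B3LYP-D3(BJ)/def2-TZVP: it moves by +1.4 kcal/mol. The class's own record, 49 steps computed alike: a median move of +0.8 kcal/mol, eight of ten from +0.2 kcal/mol to +1.5 kcal/mol: this step lies inside that span. For a next step of this class computed alike: add the class's median to the barrier at B3LYP-D3(BJ)/def2-SVP and allow for 0.7 kcal/mol: so near the sum came to the barrier at B3LYP-D3(BJ)/def2-TZVP in eight of ten or more of these steps. Held against this step: the sum, 13.3 kcal/mol, lies 0.6 kcal/mol from the barrier at B3LYP-D3(BJ)/def2-TZVP, 13.9 kcal/mol: inside the allowance.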